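Right, one thing at a time. In `CCS[B:8](SCC)[C@H:7]1[CH:1]=[CH:2][CH:3]=[CH:4]1>>CCS[B:8](SCC)[C@@H:1]1[CH:7]=[CH:4][CH:3]=[CH:2]1` I have two bonds to track: B8-C1 forms and B8-C7 breaks. The step drawn here, read from left to right, is a [1,5]-sigmatropic shift of a boryl group around a cyclopentadiene ring. The molecules on the two sides of this step are the same, though atoms have changed places: the step is degenerate.

Now I read the left side. The ring has five carbons. C7 carries the boron, and the boron carries two ethyl groups, each through a sulfur atom. C7 is joined to C1 and to C4. C1 and C2 share a double bond, and so do C3 and C4. C2 and C3 share a single bond.

Now the right side. The boron stands on C1, the ring neighbour of C7. C7-C4 rises to a double bond. C2-C3 rises to a double bond. C1-C2 drops to a single bond. C3-C4 drops to a single bond. Two double bonds on the left, two double bonds on the right. The ring keeps its five carbons, and every ring carbon keeps its two ring neighbours. C7 and C1 each carry one hydrogen on both sides. The two sulfur groups on boron stay as drawn. Only the boron changes its carbon. I commit to that reading of the drawing and move on.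

Before I touch a number I fix the terms. Unless something else is named, an energy here is an electronic energy at B3LYP-D3(BJ)/def2-SVP in the gas phase, and a barrier is counted from the minimum at the reactant end of the path. By bond order is meant the Wiberg bond order in the IAO basis, by charge the IAO charge.

Now I walk the path from the reactant end. My eye stays on boron and on its two ring partners, C7 and C1. Where does the transition state lie? The transition state lies at 49% of the stretch of the path in which the bonds change. That spot is where I look at B8-C1 and B8-C7. At 49% of the stretch of the path in which the bonds change the electronic energy at B3LYP-D3(BJ)/def2-SVP in the gas phase is 15.3 kcal/mol above the minimum at the reactant end of the path, with B8-C1 at 1.79 Å (bond order 0.55), B8-C7 at 1.80 Å (0.55).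

How high is the barrier? The calculation gives a 15.3 kcal/mol barrier in electronic energy above the minimum at the reactant end of the path at B3LYP-D3(BJ)/def2-SVP in the gas phase. Beside it stands a 15.9 kcal/mol barrier in electronic energy above the minimum at the reactant end of the path at ωB97M-V/def2-TZVP//B3LYP-D3(BJ)/def2-SVP in the gas phase.

How far have the two bonds changed there? The two forming and breaking bonds have made 50% of their change in bond order at the transition state, on average: by that measure (under 40% early, over 60% late) it is central; where it lies on the way, in per cent of the stretch, is another measure. The path has a single stage.

Then I stay with boron and look at B8-C7 and B8-C1 once more. At 99% of the stretch of the path in which the bonds change the electronic energy at B3LYP-D3(BJ)/def2-SVP in the gas phase is 3.7 kcal/mol above the minimum at the reactant end of the path, with B8-C1 at 1.60 Å (bond order 0.90), B8-C7 at 2.35 Å (0.09). The point at 99% of that stretch is not the path's end: its energy stands 3.7 kcal/mol above the minimum at the product end of the path. The step as a whole has a reaction energy in electronic energy between the minima at the two ends of the path at B3LYP-D3(BJ)/def2-SVP in the gas phase that comes to 0.0 kcal/mol.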